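The question is which bonds the step `Fc1ccccc1[C:9]#[N+:5][S-:1].C1CC1[C:8]#[CH:2]>>Fc1ccccc1-[c:9]1[n:5][s:1][c:8](C2CC2)[cH:2]1` makes and breaks, and what its calculation says for a further step of its class. C9-C2 and S1-C8 are the two bonds to be made, each a new bond between the two molecules, and no drawn bond breaks outright. As drawn, from left to right, this step is a 1,3-dipolar cycloaddition of a nitrile sulfide to an alkyne. The left side holds two molecules. The nitrile sulfide `Fc1ccccc1[C:9]#[N+:5][S-:1]` has a chain of three atoms, C9, N5 and S1: C9 is triple-bonded to N5, N5 carries the formal positive charge, and S1, at the end of the chain, carries the formal negative charge. C9 also bears a phenyl ring with a fluorine on the ring carbon next to the point of attachment. The partner `[CH:2]#[C:8]C1CC1` is a terminal alkyne with a cyclopropyl group, a three-membered carbon ring, on its triple bond. In this molecule C8 bears the cyclopropyl group, C2 bears a hydrogen, and C2-C8 is the triple bond. The right side is one molecule, `Fc1ccccc1-[c:9]1[cH:2][c:8](C2CC2)[s:1][n:5]1`, an isothiazole: a five-membered ring with sulfur and nitrogen directly bonded, and no formal charge anywhere. Its ring atoms run C9, N5, S1, C8, C2 and back to C9. C9-C2 joins the fluorophenyl-bearing carbon to the alkyne carbon with the hydrogen, and S1-C8 joins the sulfur to the alkyne carbon with the cyclopropyl group. C9-N5 and C2-C8 are triple bonds on the left and ring bonds on the right. Only the level of the energy changes: the geometries are those of B3LYP-D3(BJ)/def2-SVP; the energies are electronic, in the gas phase; reaction energies are differences between the separate, relaxed molecules of the two sides. This step's reaction energy is -81.4 kcal/mol at B3LYP-D3(BJ)/def2-SVP and -87.6 kcal/mol at ωB97M-V/def2-TZVP, a shift of -6.2 kcal/mol. Among the 396 steps counted for this class, the same change of level shifts the reaction energy by -6.5 kcal/mol in the median, by -8.3 kcal/mol to -4.7 kcal/mol in eight of ten; this step is among those counted and lies inside that span. With a further step of this class in hand, the estimate of the reaction energy at ωB97M-V/def2-TZVP is the value at B3LYP-D3(BJ)/def2-SVP less 6.5 kcal/mol, allowing 1.8 kcal/mol, that span's farthest reach from its median; such a margin covers the move from one level to the other and says nothing of the error left at the second. On this step: -81.4 kcal/mol less 6.5 kcal/mol gives -87.9 kcal/mol, against -87.6 kcal/mol at ωB97M-V/def2-TZVP; the difference, 0.3 kcal/mol, is inside the margin.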